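The question is how the open chain in `C[C:2](C)=[N:4]/[C:5](N)=[C:7](\C)N>>C[C:2]1(C)[N:4]=[C:5](N)[C:7]1(C)N` closes to a four-membered ring, and what that closure costs along its path.

C2 carries two methyl groups and is double-bonded to N4. N4 is singly bonded to C5, which carries an amino group and is double-bonded to C7. C7 carries a methyl group and a second amino group. The reacting atoms therefore run as a chain of four, C2, N4, C5 and C7, with C2 and C7 at its ends. In the open chain these two ends share no bond.

To reach the ring, the new bond C7-C2 forms between the two ends. C5-C7 drops to a single bond, C5-N4 rises to a double bond and C2-N4 drops to a single bond. One bond forms and none breaks. C2 keeps its two methyl groups, C5 keeps its amino group, and C7 keeps its methyl and amino groups.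

From these structures one would expect a concerted electrocyclic closure. The forecaster reasoned that the terminal carbons would turn in a conrotatory sense. It inferred that the path would have a single stage through one transition state. The forecaster thought that the closure would be strongly uphill because the ring would be small and conjugation would be traded for one new bond. The transition state should therefore sit toward the ring and be late.

For the barrier, the forecaster argued that the two amino groups would stabilise the open chain more than the ring. It reasoned that C7 would be electron-rich and, mistakenly, that C2 would offer no electron-poor partner, though C2 is the electron-poor end of the imine bond. The methyl groups on C2 and C7 should stand in the way of the forming bond. The imine nitrogen should moderate the cost only slightly. The forecaster concluded that these effects would push the barrier up.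

Now to the path itself. Throughout, energies are given in electronic energy at B3LYP-D3(BJ)/def2-SVP in the gas phase, unless something else is named, and a barrier is counted from the minimum at the reactant end of the path. For the bonds, the charges are IAO charges and the bond orders are of Wiberg's kind, in the IAO basis. The reacting atoms form a ring of four atoms at the transition state. The bond to ask about along the path is C7-C2.

For that bond on the climb, at 24% of the stretch of the path in which the bonds change the electronic energy at B3LYP-D3(BJ)/def2-SVP in the gas phase is 25.7 kcal/mol above the minimum at the reactant end of the path, with C7-C2 at 2.49 Å (bond order 0.19).

Where does the transition state lie? The transition state comes at 47% of the stretch of the path in which the bonds change. The blind forecast that the transition state would be late does not hold: judged by how far the bond changes have come, the transition state is central.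

How high does the path reach there? The climb comes out as a barrier in electronic energy above the minimum at the reactant end of the path at B3LYP-D3(BJ)/def2-SVP in the gas phase that comes to 30.3 kcal/mol, beside a barrier in electronic energy above the minimum at the reactant end of the path at ωB97M-V/def2-TZVP//B3LYP-D3(BJ)/def2-SVP in the gas phase that comes to 31.6 kcal/mol. On that height, the blind forecast of 38.0 kcal/mol for the barrier in electronic energy above the minimum at the reactant end of the path at B3LYP-D3(BJ)/def2-SVP in the gas phase was 7.7 kcal/mol too high.

How far along is the new bond on this stretch? C7-C2 is half changed at 52% of the stretch of the path in which the bonds change. Past the saddle point, at 50% of the stretch of the path in which the bonds change the electronic energy at B3LYP-D3(BJ)/def2-SVP in the gas phase is 30.1 kcal/mol above the minimum at the reactant end of the path, with C7-C2 at 2.21 Å (bond order 0.45). At 50% of that stretch the path is not yet at its end: the energy there lies 28.0 kcal/mol above the minimum at the product end of the path. The closure has a 2.1 kcal/mol reaction energy in electronic energy between the minima at the two ends of the path at B3LYP-D3(BJ)/def2-SVP in the gas phase. At this level, the reaction energy is lower than the forecaster expected.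

What shape does the whole path have? The blind forecast that the path would run in one stage holds: the path has a single stage.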